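`C=CC[N:6]=[N+:8]=[N-:7].Fc1ccccc1[C:3]#[CH:2]>>C=CC[n:6]1[n:8][n:7][c:3](-c2ccccc2F)[cH:2]1`

`C[N:6]=[N+:8]=[N-:7].Fc1ccccc1[C:3]#[CH:2]>>C[n:6]1[n:8][n:7][c:3](-c2ccccc2F)[cH:2]1`

As drawn, from left to right, either reaction is a 1,3-dipolar cycloaddition of an azide to an alkyne.

One thing differs between the two drawings: the group on N6, which is allyl in the allyl member and methyl in the methyl member. In the allyl member that group is a three-carbon chain, tied to N6 through a methylene carbon, with a carbon-carbon double bond at its end. That double bond stands unchanged in the product and takes no part in the reaction as drawn. In the methyl member the group is a single carbon bearing three hydrogens. In both members the group sits directly on N6, and N6 is an atom that takes a new bond.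

The azide is a chain of three nitrogens: N6 carries the group, N8 is the middle atom with the formal positive charge, and N7 is the end atom with the formal negative charge. The partner in both members is the same alkyne. C2 is its end carbon and carries a hydrogen. C3 carries a benzene ring, and that ring has a fluorine on the carbon next to the point of attachment.

Two bonds form, N6-C2 and N7-C3, and no bond breaks as drawn. C2-C3, a triple bond in the alkyne, is a ring bond in the product. Each product is a triazole, a ring of five atoms: N6, N8, N7, C3 and C2. The group stays on N6, the fluorinated benzene ring stays on C3, and the hydrogen stays on C2.

No lower barrier is named where the two lie within 1.0 kcal/mol; no structure is optimised anew in the solvent model: the geometries are the gas-phase ones; the barriers are told in electronic energy, all of them at B3LYP-D3(BJ)/def2-SVP; for either member a barrier is the height above the separated molecules. The allyl member's barrier stands at 13.3 kcal/mol and the methyl member's at 14.9 kcal/mol in the gas phase, a gap of 1.6 kcal/mol with the allyl member as the lower. In a conductor-like polarizable continuum model of acetonitrile the calculation gives 14.8 kcal/mol for the allyl member and 16.1 kcal/mol for the methyl member: the two lie 1.3 kcal/mol apart, and the allyl member has the lower barrier. The barriers move by +1.5 kcal/mol for the allyl member and by +1.2 kcal/mol for the methyl member between the gas phase and the conductor-like model of acetonitrile: the gap (the methyl member's barrier less the allyl member's) goes from +1.6 kcal/mol to +1.3 kcal/mol and so moves by 0.3 kcal/mol. Among 420 counted pairs that 327 reactions of the class form, barriers move by 2.0 kcal/mol in the median, gaps by 0.3 kcal/mol, each taken without its sign; in eight of ten pairs the gap moves by 0.8 kcal/mol at most; among the 226 pairs with a called gap in the gas phase the order is the same in the conductor-like model of acetonitrile for 185, the other way round for none and too close to call for 41; this pair is one of those counted. With a further pair of the class in view, the gap in the gas phase carries over to the conductor-like model of acetonitrile as it is, within 0.8 kcal/mol in eight cases of ten; the barriers themselves move at least twice as far: 2.0 kcal/mol in the median against 0.3 kcal/mol; these numbers leave aside how near the continuum model comes to the truth. Worked on this pair: a move of 0.3 kcal/mol, within the 0.8 kcal/mol that eight of ten keep; and the order stands: the lower barrier is the allyl member's in the gas phase and in the conductor-like model of acetonitrile.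

How often such an estimate holds was counted on some computed cases of the class; for further cases it may hold less often.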